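The forecaster could see the two structures and the bonds that change, and it could see no number of the calculation. The reaction as drawn is `c1(CNC(=O)c2[c:6]([Cl:5])nc3ccc(cc3c2)OC)cn(nn1)Cc1ccc(cc1)OC.c1ccc[c:2]([O-:4])c1>>COc1cc2cc(C(NCc3nnn(Cc4ccc(OC)cc4)c3)=O)[c:6](nc2cc1)[O:4][c:2]1ccccc1.[Cl-:5]`. In the substrate, C6 is a ring carbon that bears Cl5 and is bonded to the ring nitrogen, and its other neighbour in the ring carries the amide group. In the phenoxide, the negative charge is drawn on O4, which is bonded to C2. In the product, C6 bears O4 and chloride stands apart as an anion: C6-O4 forms and C6-Cl5 breaks. In kind, the step is an attack of an anion at an aromatic carbon that carries a halogen.

The forecaster reasoned that C6 would be activated by the adjacent ring nitrogen and the neighbouring amide carbonyl, which could both take up negative charge. It judged chloride a good leaving group. It thought phenoxide a soft, delocalised and rather weak nucleophile. The oxygen would then have to be pushed fairly far in before much charge moved into the ring. In the gas phase the bare anion should sit on the amide hydrogen and perhaps on other polarised hydrogens. Much of the barrier should then come from partly giving up that weak contact and bringing the oxygen to the ring carbon. Some of this contact should persist at the saddle point, with the amide hydrogen close enough to hold O4 or the departing chlorine. The forecaster concluded that the activated position would keep the barrier from being extreme. For the transition state the forecaster pictured a carbon-oxygen bond largely formed but clearly long. The C6-Cl5 bond should be stretched moderately as the ring absorbed charge and the chlorine began to leave.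

OrbMol v2 (a neural network potential) supplied both geometries and energies. Barriers start from the complex of both partners, in gas-phase electronic energy. For this step the calculation arrives at a barrier of 18.1 kcal/mol; the blind forecast of 17.0 kcal/mol for the barrier ended up 1.1 kcal/mol too low. The step as a whole has a -20.4 kcal/mol reaction energy between the path's two minima, the products staying together as one complex. The barrier counts from a single arrangement and conformer of the partners, and a lower one is not ruled out.

Next come the bonds at the reacting centre. Charges and Wiberg bond orders are from GFN2-xTB. The saddle point shows a C6-O4 bond order of 0.52 in the transition state alongside a C6-Cl5 bond order of 0.86. The bond from O4 into the phenoxide ring has a C2-O4 bond order of 1.16. The substrate has taken up electron density at the saddle point, and the phenoxide has given up electron density at the transition state.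

Lengths come next, with the new bond in view. The optimised product has C6-O4 of length 1.35 Å at the product end of the path, and the saddle point has C6-O4 at 1.76 Å at the saddle point. The forecast of 1.90 Å for C6-O4 was 0.14 Å too long. Turning to the bond to chlorine, the optimised reactant has C6-Cl5 of length 1.74 Å at the reactant end of the path, and the saddle point has C6-Cl5 measuring 1.82 Å at the saddle point. The forecast of 2.05 Å for C6-Cl5 ended up 0.23 Å too long. The potential approximates ωB97M-V/def2-TZVPD. The energy of the saddle point was lowered by three tenths of a kcal/mol, to agree with DFT on steps of this kind. A hydrogen bond that is not drawn joins a hydrogen on nitrogen of the substrate to O4 at the start and at the transition state.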